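`C[NH:6][C:8](C)(C)[C:5](N)=[O:3]`

Notes on one rearrangement step. C8 carries two methyl groups and the methylamino nitrogen N6, and it is joined to C5. C5 is the amide carbonyl carbon: O3 is double-bonded to it and a free amino group sits on it. N6 has one methyl group and one hydrogen. The reaction as drawn is `C[NH:6][C:8](C)(C)[C:5](N)=[O:3]>>C[NH:6][C@:5]1(N)[O:3][C:8]1(C)C`. Reading across the arrow, N6-C5 forms, C8-O3 forms, C8-N6 breaks and C5-O3 drops to a single bond. N6 moves from C8 to its neighbour C5, and O3 becomes bonded to C8. C5, O3 and C8 make up a three-membered ring on the right-hand side, and C5 there carries both nitrogens.

The forecaster reasoned that the step would give up a strong carbonyl double bond for a small ring. It concluded that the transition state should be late. The forecaster expected N6 to add to C5 as the natural opening move. It reasoned that O3 would displace N6 from C8 only after charge had built up on the oxygen. So N6-C5 was expected to change earlier than C8-O3. The forecaster thought addition and displacement were different in character and expected the path to run in two stages. The forecaster inferred its barrier from the lost carbonyl, the new ring and the displacement at a fully substituted carbon.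

Conventions for these notes: barriers are counted from the minimum at the reactant end of the path; unless something else is named they are given in electronic energy, in the gas phase, at B3LYP-D3(BJ)/def2-SVP. Also, by bond order is meant the Wiberg bond order in the IAO basis.

Now the atoms around N6. 51% into the stretch of the path in which the bonds change, the electronic energy at B3LYP-D3(BJ)/def2-SVP in the gas phase stands at 73.6 kcal/mol above the minimum at the reactant end of the path; N6-C5 is 1.55 Å long (bond order 0.74), C8-O3 is 2.34 Å long (0.13), C8-N6 is 2.10 Å long (0.49).

Where does the transition state lie? The transition state comes at 63% of the stretch of the path in which the bonds change. The blind forecast that the transition state would be late holds: judged by how far the bond changes have come, the transition state is late.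

For the height of that saddle point, the calculation gives a 78.5 kcal/mol barrier in electronic energy above the minimum at the reactant end of the path at ωB97M-V/def2-TZVP//B3LYP-D3(BJ)/def2-SVP in the gas phase. The path itself carries a 76.3 kcal/mol barrier in electronic energy above the minimum at the reactant end of the path at B3LYP-D3(BJ)/def2-SVP in the gas phase. The blind forecast of 52.0 kcal/mol for the barrier in electronic energy above the minimum at the reactant end of the path at B3LYP-D3(BJ)/def2-SVP in the gas phase was 24.3 kcal/mol too low.

Do the bonds change together or one after the other? The blind forecast that the path would run in two stages does not hold: along the path the bonds change in one stage. Now N6-C5 against C8-O3. The forecast that N6-C5 would change before C8-O3 along the path holds: along the path N6-C5 changes before C8-O3. N6-C5 is half changed at 32% of the stretch of the path in which the bonds change, and C8-O3 is half changed at 75% of that stretch. For the bond that breaks, C8-N6 is half changed at 50% of that stretch. Along the path C8-N6 changes before C8-O3.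

Next, O3 and C8. 75% into the stretch of the path in which the bonds change, the electronic energy at B3LYP-D3(BJ)/def2-SVP in the gas phase stands at 74.1 kcal/mol above the minimum at the reactant end of the path; N6-C5 is 1.46 Å long (bond order 0.91), C8-O3 is 2.12 Å long (0.48), C8-N6 is 2.38 Å long (0.16).

The point at 75% of that stretch is not the path's end: its energy stands 41.1 kcal/mol above the minimum at the product end of the path. The whole step shows a 33.0 kcal/mol reaction energy in electronic energy between the minima at the two ends of the path at B3LYP-D3(BJ)/def2-SVP in the gas phase.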